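`c1ccc([C:7]([CH:6]=[C:3]=[O:1])=[O:9])cc1.C[C:5](CC(F)F)=[O:4]>>C[C@:5]1(CC(F)F)[O:9][C:7](c2ccccc2)=[CH:6][C:3](=[O:1])[O:4]1`

`Cl[C:7]([CH:6]=[C:3]=[O:1])=[O:9].C[C:5](CC(F)F)=[O:4]>>C[C@:5]1(CC(F)F)[O:9][C:7](Cl)=[CH:6][C:3](=[O:1])[O:4]1`

The pair shown is made of two reactions of a single class: each time, from left to right as drawn, a [4+2] cycloaddition of an alpha-oxoketene with a carbonyl compound to a 1,3-dioxin-4-one.

Common to both left-hand sides is the carbonyl compound: C5 is double-bonded to O4 and carries a methyl and a difluoroethyl group. Its partner in each case is an oxoketene with a shared chain: O1 on C3, C3 double-bonded to C6, C6 bearing one hydrogen and joined to C7, and C7 double-bonded to O9. Each right-hand side is a single molecule containing a six-membered ring. The ring atoms, in order, are C5, O9, C7, C6, C3 and O4.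

For both members, the right-hand side has two new bonds, O9-C5 and C3-O4. As drawn, no pair of atoms loses its connection; the double bonds are what go. C5-O4 drops to a single bond, O9-C7 drops to a single bond, and C6-C3 drops to a single bond. C7-C6 rises to a double bond.

Now the one changed group. The phenyl member has a phenyl ring on C7, and the chloro member has a chlorine atom there. On both sides of each reaction, this group sits directly on C7, an atom whose bonds change. In the product, C7 is a ring atom between O9 and C6. O9, one end of the new O9-C5 bond, is bonded to C7. C3, one end of the new C3-O4 bond, is two bonds from C7.

Neither the kind of energy nor the medium changes: each number is an electronic reaction energy in the gas phase; a reaction energy is, for both members, the difference between the separate, relaxed molecules of the two sides, left-hand side subtracted from right-hand side; reactants and products keep the structures optimised at B3LYP-D3(BJ)/def2-SVP, at whichever level their energy is computed; which member has the lower, that is the more negative, reaction energy is said only for differences above 1.0 kcal/mol.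

The phenyl member has a reaction energy of -31.7 kcal/mol at B3LYP-D3(BJ)/def2-SVP, the chloro member one of -19.4 kcal/mol; the phenyl member's reaction energy is the lower of the two, by 12.3 kcal/mol.

Taken at B3LYP-D3(BJ)/def2-TZVP, the reaction energy is -23.2 kcal/mol in the phenyl member's case and -11.6 kcal/mol in the chloro member's; the two differ by 11.6 kcal/mol, with the phenyl member the lower.

The difference, the chloro member's reaction energy less the phenyl member's, is itself a reaction energy: that of a formal exchange, the chloro member's reaction run forwards and the phenyl member's run backwards.

Putting B3LYP-D3(BJ)/def2-TZVP in place of B3LYP-D3(BJ)/def2-SVP shifts the phenyl member's reaction energy by +8.5 kcal/mol and the chloro member's by +7.8 kcal/mol; the difference reads +12.3 kcal/mol at B3LYP-D3(BJ)/def2-SVP and +11.6 kcal/mol at B3LYP-D3(BJ)/def2-TZVP and so changes by 0.7 kcal/mol.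

For 828 counted pairs from 470 reactions of the class, 0.5 kcal/mol is the median size of a difference's change, 7.5 kcal/mol that of a reaction energy's shift; in eight pairs out of ten the change is 1.0 kcal/mol or less; ranking is possible at B3LYP-D3(BJ)/def2-SVP for 555 pairs: at B3LYP-D3(BJ)/def2-TZVP the ranking comes out the same in 506, opposite in none, too close to call in 49; the pairs counted for the class include this pair.

If a pair is a new one of this class, take the difference at B3LYP-D3(BJ)/def2-TZVP to be its value at B3LYP-D3(BJ)/def2-SVP: within 1.0 kcal/mol of that value eight times out of ten; the ranking is kept in 506 of 555 ranked pairs; single reaction energies are shifted at least twice as much, 7.5 kcal/mol against 0.5 kcal/mol in the median; the 1.0 kcal/mol reflects how the differences scatter, not how accurate either level is.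

This pair's own difference changes by 0.7 kcal/mol between the two settings, within the rule's 1.0 kcal/mol; and the phenyl member keeps the lower reaction energy from B3LYP-D3(BJ)/def2-SVP to B3LYP-D3(BJ)/def2-TZVP.

How often such an estimate holds was counted on some computed cases of the class; for further cases it may hold less often.

With the geometries unchanged, a better level, ωB97M-V/def2-TZVP, gives reaction energies of -29.1 kcal/mol for the phenyl member and -19.0 kcal/mol for the chloro member.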